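`CO[C@H:4]1[C:2](=O)[CH:1]=[C:8]1c1ccccc1Cl`

Exam question: what happens to the bonds C2-C4, C2-C1, C8-C4 and C1-C8 in the step `CO[C@H:4]1[C:2](=O)[CH:1]=[C:8]1c1ccccc1Cl>>CO/[CH:4]=[C:8](/c1ccccc1Cl)[CH:1]=[C:2]=O`, and how does the barrier of this step stand within its class? The step drawn here, read from left to right, is an electrocyclic ring opening of a cyclobutenone to a vinylketene. The reactant carries a four-membered ring made of C1, C2, C4 and C8, with a double bond between C1 and C8 and a carbonyl oxygen on C2. C1 bears one hydrogen. C4 is a stereocentre and bears a methoxy group and one hydrogen. C8 bears an ortho-chlorophenyl group. C2-C4 breaks and the ring opens. C8-C4 rises to a double bond. C1-C8 drops to a single bond. C2-C1 rises to a double bond. The product is an open chain that runs from C4 through C8 and C1 to C2, and C2 is double-bonded to both C1 and its oxygen. C4 is no longer a stereocentre. As drawn, the methoxy group on C4 and the ortho-chlorophenyl group on C8 stand trans across C8-C4, which places the methoxy group cis to C1. No structure was relaxed in a solvent model: each such model acts on the gas-phase geometries as they are; every barrier here is an electronic energy at B3LYP-D3(BJ)/def2-SVP; as its zero a barrier has the reactant at its lowest located minimum. This step's barrier stands at 34.1 kcal/mol in the gas phase and at 34.3 kcal/mol in a conductor-like polarizable continuum model of toluene, and the shift is +0.2 kcal/mol. Among the steps counted for the class, 919 in all, the shift of the barrier has +0.8 kcal/mol as its median and +0.3 kcal/mol to +1.1 kcal/mol as the span of eight in ten; this step is one of the counted; it lies below that span. As for a further step of this class, add 0.8 kcal/mol to its barrier in the gas phase to estimate the one in the conductor-like model of toluene, plus or minus 0.5 kcal/mol, the span's greatest distance from the median; the margin is as wide as the shift scatters in the class and says nothing of a model's accuracy; the margin of this class is larger than half of its median shift (0.5 kcal/mol against 0.8 kcal/mol): in eight of ten counted steps the barrier shifts the same way, by +0.3 kcal/mol at one end and +1.1 kcal/mol at the other. Taking this step as the case, 34.1 kcal/mol plus 0.8 kcal/mol is 34.9 kcal/mol; the calculation in the conductor-like model of toluene gives 34.3 kcal/mol, so that 0.6 kcal/mol lies between the two, outside the margin; without the 0.8 kcal/mol of the rule the gap is 0.2 kcal/mol, the smaller of the two: here the 0.8 kcal/mol takes the estimate further off.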